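`C/[N:5]=[C:1](/C)C[CH2:8][CH:4]=O`

Read off the drawing: N5 is an imine nitrogen carrying a methyl group, C1 is the imine carbon with a methyl group of its own, C4 is an aldehyde carbon with its oxygen and one hydrogen, and C8 is a methylene carbon bonded to C4. The step as drawn is `C/[N:5]=[C:1](/C)C[CH2:8][CH:4]=O>>C[N:5]([CH:4]=O)[C:1]1(C)C[CH2:8]1`. The steps classed with this one are steps that start from one molecule, taken from a public data set and computed anew; they share one pattern of bonds with it: a carbon-carbon bond forms, a carbon-nitrogen bond forms, a carbon-carbon bond breaks and a carbon-nitrogen double bond becomes a single bond. The class takes in which changing bonds share an atom and leaves out all else in a structure; in size the members go up to 10 non-hydrogen atoms. The reactant is one open chain with the imine at one end and the aldehyde at the other. From C1 an unlabelled methylene carbon leads to C8, and C8 leads on to C4, so two methylene carbons separate the imine carbon from the aldehyde carbon. Two bonds form, C8-C1 and C4-N5, one bond breaks, C8-C4, and C1-N5 drops to a single bond. The reacting atoms form a ring of four atoms at the saddle point, with C1, N5, C4 and C8 in that order round it. New in the product is a ring of three carbons: C1, C8 and the unlabelled methylene carbon. C1 now bears its methyl group and N5, and N5 bears its methyl group, C1 and the formyl group made from C4. Both barriers are electronic energies in the gas phase, counted from the minimum at the reactant end of the path, on geometries from B3LYP-D3(BJ)/def2-SVP. -1.2 kcal/mol: by so much this step's barrier moves from B3LYP/def2-SVP, 69.6 kcal/mol, to B3LYP-D3(BJ)/def2-SVP, 68.4 kcal/mol. Among the 101 steps of its class computed alike the median move is -0.6 kcal/mol; between -1.7 kcal/mol and 0.0 kcal/mol lie eight of ten: this step lies inside that span. A median move of -0.6 kcal/mol is less than the scatter around it: the allowance counts for more than the median; for a next step computed alike expect the barrier at B3LYP-D3(BJ)/def2-SVP within 1.1 kcal/mol of its barrier at B3LYP/def2-SVP plus the class's median: it held in eight of ten or more of these steps. Taken as it is, this step's barrier at B3LYP/def2-SVP misses the one at B3LYP-D3(BJ)/def2-SVP by 1.2 kcal/mol; with the median added it reads 69.0 kcal/mol and misses by 0.6 kcal/mol: within the allowance. This step is itself among the 101 steps counted.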